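`CCC(=O)[N:5]=[S@:8](C)[C:7](C)(C)[CH3:3]`

The bonds that have to be made and broken are H3-N5, H3-C3 and C7-S8, in this reaction: `CCC(=O)[N:5]=[S@:8](C)[C:7](C)(C)[CH3:3]>>CCC(=O)[NH:5][S:8]C.C[C:7](C)=[CH2:3]`.

The step drawn here, read from left to right, is a syn elimination of a sulfilimine over five centres, the nitrogen taking the beta hydrogen, giving an alkene and a sulfenamide.

On the left stands one molecule, the sulfilimine. Its sulfur, S8, is drawn with a fixed configuration and has three neighbours: N5, a methyl carbon and C7. C7 carries two methyl groups and C3, itself a methyl carbon, with H3 as one of its three hydrogens. N5 carries a propanoyl group, a carbonyl joined to an ethyl chain, and is drawn double-bonded to S8. On the right stand two molecules. H3 passes from C3 to N5, and H3-N5 is the new bond on the product side. C7-S8 is gone, and C3 and C7 leave the sulfur as part of an alkene, isobutene, in which C3-C7 rises to a double bond. C3 is a methylene end in that alkene. The other product is the sulfenamide, `CCC(=O)[NH:5][S:8]C`. Its N5 has three neighbours, the carbonyl carbon, the former H3 and S8, and the nitrogen-sulfur bond is drawn single. S8 has two neighbours, N5 and the methyl carbon, and bears no stereo mark in the drawing.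

A reaction energy is the difference between the separate, relaxed molecules of the two sides; all energies are electronic energies in the gas phase; one set of geometries, optimised at B3LYP-D3(BJ)/def2-SVP, serves both levels.

For this step the calculation gives a reaction energy of -3.2 kcal/mol at B3LYP-D3(BJ)/def2-SVP and of 0.9 kcal/mol at ωB97M-V/def2-TZVP: a shift of +4.1 kcal/mol; the reaction energy's sign turns between the two levels.

For this class (95 counted steps), the median shift is +4.6 kcal/mol and eight of ten fall between +3.8 kcal/mol and +5.8 kcal/mol; this step is among those counted and lies inside that span.

For a further step in this class, the reaction energy at ωB97M-V/def2-TZVP is estimated as the one at B3LYP-D3(BJ)/def2-SVP plus 4.6 kcal/mol, give or take 1.2 kcal/mol, as far as that span reaches from the median; what the margin covers is the shift's spread among the counted steps, not the error of either level.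

This step by the rule: -3.2 kcal/mol plus 4.6 kcal/mol comes to 1.4 kcal/mol; the calculation at ωB97M-V/def2-TZVP has 0.9 kcal/mol, a gap of 0.5 kcal/mol, inside the margin; the rule aside, 4.1 kcal/mol separates the value at B3LYP-D3(BJ)/def2-SVP from the value at ωB97M-V/def2-TZVP.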